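`C/[N:4]=[N+:9](\C)[N-:6]C(=O)C(F)(F)F.C[C:3]([N+](=O)[O-])=[CH2:7]>>C[N:4]1[N:9](C)[N:6](C(=O)C(F)(F)F)[C@@:3](C)([N+](=O)[O-])[CH2:7]1`

`CC(=O)[N-:6]/[N+:9](C)=[N:4]/C.C[C:3]([N+](=O)[O-])=[CH2:7]>>CC(=O)[N:6]1[N:9](C)[N:4](C)[CH2:7][C@@:3]1(C)[N+](=O)[O-]`

The two reactions drawn here belong to one class: read from left to right, each is a 1,3-dipolar cycloaddition of an azimine to an alkene.

Common to the trifluoroacetyl member and the acetyl member is the alkene `[CH2:7]=[C:3](C)[N+](=O)[O-]`, whose C3 carries a methyl group and a nitro group and whose other end, C7, is a methylene end. Common as well is the core of the azimine: N4 carries a methyl group and is drawn double-bonded to N9; N9 carries a methyl group and the formal positive charge; N6, joined to N9 by a single bond, carries the formal negative charge. In both reactions two bonds form, N4-C7 and N6-C3, and no bond is drawn as breaking. N4-N9 drops to a single bond, and C7-C3 drops to a single bond. The one group that is changed stands on N6, an atom that takes up a new bond: the trifluoroacetyl member has a trifluoroacetyl group there, in `C/[N:4]=[N+:9](\C)[N-:6]C(=O)C(F)(F)F`, and the acetyl member an acetyl group, in `C/[N:4]=[N+:9](\C)[N-:6]C(C)=O`. The carbonyl carbon of that group is bonded directly to N6, and the carbon beyond it belongs to a trifluoromethyl group in the trifluoroacetyl member and to a methyl group in the acetyl member. The products, `C[N:4]1[CH2:7][C@:3](C)([N+](=O)[O-])[N:6](C(=O)C(F)(F)F)[N:9]1C` and `CC(=O)[N:6]1[N:9](C)[N:4](C)[CH2:7][C@@:3]1(C)[N+](=O)[O-]`, each contain a saturated ring of five atoms, running N4, N9, N6, C3, C7, with no formal charge on its nitrogens. In each, C3 bears the methyl and nitro groups and C7 is a ring methylene.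

One set of geometries, from B3LYP-D3(BJ)/def2-SVP, serves both kinds of energy, and the harmonic frequencies come from there too; the zero of both barriers is the separated molecules; the numbers compared are barriers at B3LYP-D3(BJ)/def2-SVP in the gas phase; two barriers that lie 1.0 kcal/mol or less apart count as too close to call; a zero-point-corrected energy holds the electronic energy and the zero-point energy of the harmonic vibrations. The members are compared by their exo transition states, and the endo ones are left out.

The barriers in electronic energy are 7.0 kcal/mol for the trifluoroacetyl member and 2.5 kcal/mol for the acetyl member; between the two lies a gap of 4.5 kcal/mol, the acetyl member being the lower.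

The trifluoroacetyl member's barrier stands at 8.1 kcal/mol and the acetyl member's at 4.2 kcal/mol in the zero-point-corrected energy: the two lie 3.9 kcal/mol apart, and the acetyl member has the lower barrier.

The barriers move by +1.1 kcal/mol for the trifluoroacetyl member and by +1.7 kcal/mol for the acetyl member between electronic energy and the zero-point-corrected energy: the gap (the acetyl member's barrier less the trifluoroacetyl member's) goes from -4.5 kcal/mol to -3.9 kcal/mol and so moves by 0.6 kcal/mol.

With 189 pairs of 162 reactions of this class counted, the median size of a barrier's move is 1.7 kcal/mol, that of a gap's move 0.2 kcal/mol; 0.4 kcal/mol or less holds for eight of ten gaps; 117 of the pairs have a gap that is called in electronic energy: in the zero-point-corrected energy the order is kept in 112 of these, turned round in none and too close to call in 5; this pair is one of those counted.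

As for a further pair of this class, the gap in the zero-point-corrected energy is usually found within 0.4 kcal/mol of the gap in electronic energy; the barriers themselves move at least twice as far: 1.7 kcal/mol in the median against 0.2 kcal/mol; these numbers are on the change of the kind of energy alone, not on how true the harmonic treatment is.

For this pair the gap's move is 0.6 kcal/mol: beyond the 0.4 kcal/mol of eight in ten; the order of the two holds, with the acetyl member the lower in electronic energy as in the zero-point-corrected energy.

How often such an estimate holds was counted on some computed cases of the class; for further cases it may hold less often.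

On the same geometries the more reliable ωB97M-V/def2-TZVP gives electronic barriers of 14.7 kcal/mol for the trifluoroacetyl member and 12.0 kcal/mol for the acetyl member.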